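Study note on one step, to reread later: `[CH:9]#[N+:2][NH-:1].Clc1ccccc1C[C:7]#[CH:3]>>Clc1ccccc1C[c:7]1[cH:9][n:2][nH:1][cH:3]1`.

The forecaster thought straight away of a highly reactive dipole meeting an unactivated alkyne.

As drawn, from left to right, this step is a 1,3-dipolar cycloaddition of a nitrile imine to an alkyne.

Partner A is `[CH:9]#[N+:2][NH-:1]`, which bears N1, N2 and C9, and partner B is `[CH:3]#[C:7]Cc1ccccc1Cl`, which bears C3 and C7.

Reading the drawing: in partner A, C9 is drawn with a triple bond to N2, N2 carries the formal positive charge and N1 the formal negative charge. In partner B, C7-C3 is drawn as a triple bond. C3 carries a hydrogen, and C7 carries a methylene group that leads to a benzene ring with a chlorine ortho to that methylene. The new bonds are C9-C7 and N1-C3, so a five-membered ring closes through N1, N2, C9, C7 and C3, and the methylene group ends up on the ring at C7.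

Now the reasoning from the structures alone. The forecaster reasoned that a small frontier gap between the two partners should set the height of the barrier above the complex. It reasoned that the methylene group should insulate the chloroarene from the alkyne. It expected the chloroarene to act only as a weak inductive acceptor. It concluded that the barrier should be that of a plain alkyl-substituted alkyne. The forecaster expected a large release of energy on forming the five-membered ring, and it inferred an early transition state with both forming bonds still long. For the two distances, the forecaster reasoned that C9 should be the more nucleophilic end of the dipole. It expected the benzyl group on C7 to resist the approach of C9 and to push C9-C7 out somewhat. It expected N1-C3 to be relatively short at the open end of the alkyne.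

Now the calculation, geometry before energy. The saddle point that links the two ends of the path has a single imaginary frequency of 422i cm-1.

Take the carbon-carbon bond. The optimised structure has a C9-C7 distance of 2.32 Å at the transition state. The forecast of 2.25 Å for C9-C7 proved 0.07 Å too short, which counts as a hit. Next to that stands a C9-C7 distance of 1.42 Å at the product end of the path.

The nitrogen-carbon bond comes next, with an N1-C3 distance of 2.38 Å at the transition state. The forecast of 2.40 Å for N1-C3 proved 0.02 Å too long, which counts as a hit. The same bond ends with an N1-C3 distance of 1.36 Å at the product end of the path.

Definitions for the next part: the bond orders are of Wiberg's kind, in the IAO basis and the charges are IAO charges, at B3LYP-D3(BJ)/def2-SVP. How far have the two new bonds come? In the calculation the ring-closing contacts carry a bond order of 0.24 for C9-C7 at the transition state and a bond order of 0.22 for N1-C3. Inside the partners the structure has a bond order of 1.49 for N2-N1, a bond order of 2.13 for C9-N2 and a bond order of 2.62 for C7-C3. Looking at the mode itself, of the stretching of the two forming bonds in the imaginary mode, C9-C7 makes up 65%. C9-C7 has covered 18% of the way to its product bond order at the transition state, and N1-C3 has covered 17% of the way to its product bond order. C9-C7 and N1-C3 are about equally far along at the transition state. Along the path the bonds change in one stage. The two forming bonds have made 18% of their change in bond order on average at the transition state. The blind forecast that the transition state would be early holds: this is an early transition state.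

Energies last, and the convention for them: unless something else is named, barriers are counted from the complex of the two partners and given in electronic energy, in the gas phase, at M06-2X/def2-TZVP//B3LYP-D3(BJ)/def2-SVP. Over the whole step the path has a -102.8 kcal/mol reaction energy in electronic energy between the minima at the two ends of the path at M06-2X/def2-TZVP//B3LYP-D3(BJ)/def2-SVP in the gas phase.

What does it cost to bring the partners into their shapes at the saddle point? The electronic distortion energy of partner A at B3LYP-D3(BJ)/def2-SVP in the gas phase, 11.3 kcal/mol, is larger than that of partner B, 6.5 kcal/mol. Against that stands an electronic interaction energy of -11.7 kcal/mol between the two distorted partners at the transition state at B3LYP-D3(BJ)/def2-SVP in the gas phase.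

How high is the barrier itself? Level after level on the same structures (the saddle point and the minima on both sides, from B3LYP-D3(BJ)/def2-SVP), the barrier in electronic energy above the complex of the two partners in the gas phase reads 11.0 kcal/mol at B3LYP-D3(BJ)/def2-SVP, 10.3 kcal/mol at B3LYP/6-31G(d), 9.9 kcal/mol at PBE0-D3(BJ)/def2-SVP, 12.9 kcal/mol at ωB97M-V/def2-TZVP and 14.2 kcal/mol at M06-2X/def2-TZVP. The blind forecast of 11.0 kcal/mol for the barrier in electronic energy above the complex of the two partners at M06-2X/def2-TZVP//B3LYP-D3(BJ)/def2-SVP in the gas phase proved 3.2 kcal/mol too low.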